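`C=C[C:8]#[N+:6][O-:1].CC(C)(Br)[CH:4]=[O:7]`

Which bonds have to be made, and which have to lose order, between C8, N6, O1, C4 and O7 in `C=C[C:8]#[N+:6][O-:1].CC(C)(Br)[CH:4]=[O:7]>>C=C[C:8]1=[N:6][O:1][C@H:4](C(C)(C)Br)[O:7]1`?

The step drawn here, read from left to right, is a 1,3-dipolar cycloaddition of a nitrile oxide to a carbonyl group.

Two bonds form, C8-O7 and O1-C4. C8-N6 drops from a triple to a double bond, and O7-C4 drops to a single bond. N6-O1 is drawn as a single bond on both sides of the arrow. Every pair of atoms joined in a reactant stays joined in the product, so nothing drawn here breaks outright.

What does the nitrile oxide carry at its reacting atoms? In `C=C[C:8]#[N+:6][O-:1]` the chain of reacting atoms runs from C8 through N6 to O1. C8 bears a vinyl group and no hydrogen. N6 has the formal positive charge and O1 the formal negative charge. The carbon-carbon double bond of the vinyl group appears unchanged in the product.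

What sits at the carbonyl group of the partner? The molecule `CC(C)(Br)[CH:4]=[O:7]` is an aldehyde. Its carbon C4 bears a hydrogen, the doubly bonded O7 and a carbon that holds two methyl groups and a bromine atom. That carbon keeps all of its bonds in the step.

Which end of one molecule meets which end of the other? C8 joins O7, and O1 joins C4.

What is new in the product? In `C=C[C:8]1=[N:6][O:1][C@H:4](C(C)(C)Br)[O:7]1` a five-membered ring has closed, and the formal charges are gone. C8 now bears O7 beside its vinyl group, and C4 is a stereocentre, drawn as one configuration, with two ring oxygens on it.

The geometries come from B3LYP-D3(BJ)/def2-SVP; the barriers, electronic energies in the gas phase, count from the separated molecules.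

This step's barrier reads 11.9 kcal/mol at M06-2X/def2-TZVP and 8.7 kcal/mol at ωB97M-V/def2-TZVP, a move by -3.2 kcal/mol. That move has a median of -3.3 kcal/mol in its class (53 steps computed alike) and runs from -3.7 kcal/mol to -2.6 kcal/mol in eight of ten: this step lies inside that span. A next step of this class computed alike: its barrier at M06-2X/def2-TZVP plus the class's median, give or take 0.7 kcal/mol, is what to expect at ωB97M-V/def2-TZVP: it held in eight of ten or more of these steps. On this step itself 11.9 kcal/mol with the median added gives 8.6 kcal/mol, 0.1 kcal/mol from the 8.7 kcal/mol at ωB97M-V/def2-TZVP: within that allowance; taken as it is, the barrier at M06-2X/def2-TZVP misses that at ωB97M-V/def2-TZVP by 3.2 kcal/mol; this step is itself among the 53 steps counted.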